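Which bonds change in `O=[C:5]([CH:3]=[N+:8]=[N-:7])[CH2:2]c1cccnc1>>[N:7]#[N:8].O=[C:5]=[CH:3][CH2:2]c1cccnc1`, what barrier does the calculation give for this step at two levels of theory, and what does that say for a next step of its class?

As drawn, from left to right, this step is a Wolff rearrangement.

C2-C3 is the bond to be made, while C2-C5 and C3-N8 are the two bonds to be broken. In the same step, C5-C3 rises to a double bond and N8-N7 rises to a triple bond. The reactant is a single molecule, a diazo ketone. Its chain runs from a pyridine ring through C2 to C5, on to C3, and ends in N8 and N7. C5 is the carbonyl carbon and bears the oxygen, C2 and C3. C3 bears one hydrogen and is doubly bonded to N8. N8 carries the formal positive charge, and N7, the terminal atom, carries the formal negative charge. C2 is a methylene carbon with two hydrogens, and it links C5 to the ring. That ring has six atoms, one of them nitrogen, and one ring carbon stands between the nitrogen and the carbon that bears C2. The ring is drawn alike on both sides of the arrow, and the carbon-oxygen bond is drawn double on both sides. The products are two molecules. One is neutral dinitrogen, made of N7 and N8, with neither formal charge left. The other is a ketene, in which C3 now bears C2, one hydrogen and the new double bond to C5, and C5 bears the oxygen and C3 alone.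

Both barriers are electronic energies in the gas phase, counted from the reactant at its lowest located minimum, on geometries from B3LYP-D3(BJ)/def2-SVP. 43.4 kcal/mol at B3LYP-D3(BJ)/def2-SVP, 37.8 kcal/mol at B3LYP-D3(BJ)/def2-TZVP: this step's barrier moves by -5.6 kcal/mol between the two. The class's own record, 97 steps computed alike: a median move of -5.7 kcal/mol, eight of ten from -6.3 kcal/mol to -4.9 kcal/mol: this step lies inside that span. A next step of this class computed alike: its barrier at B3LYP-D3(BJ)/def2-SVP plus the class's median, give or take 0.8 kcal/mol, is what to expect at B3LYP-D3(BJ)/def2-TZVP: it held in eight of ten or more of these steps. Held against this step: the sum, 37.7 kcal/mol, lies 0.1 kcal/mol from the barrier at B3LYP-D3(BJ)/def2-TZVP, 37.8 kcal/mol: inside the allowance.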